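`C[CH:1]=[N+:8]=[N-:3].CC[C:4]#[C:2]C(=O)OC`

The ring of atoms in which the bonds change has five members at the saddle point of this step, taken round as C1, C2, C4, N3 and N8: `C[CH:1]=[N+:8]=[N-:3].CC[C:4]#[C:2]C(=O)OC>>CC[C:4]1=[C:2](C(=O)OC)[C@@H:1](C)[N:8]=[N:3]1`.

The step drawn here, read from left to right, is a 1,3-dipolar cycloaddition of a diazo compound to an alkyne.

In the diazo compound, C1 bears a methyl group and one hydrogen. As drawn, C1 is double-bonded to N8 and N8 is double-bonded to the terminal nitrogen N3. N8 carries the formal positive charge and N3 the formal negative charge. The alkyne is an internal, unsymmetrically substituted one, with its triple bond between C2 and C4. C2 bears the methyl ester group, attached through its carbonyl carbon, and C4 bears an ethyl group. Neither alkyne carbon bears a hydrogen, and the alkyne carries no formal charge.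

Two bonds form, each joining an atom of the diazo compound to an atom of the alkyne. C1-C2 forms between the methyl-bearing carbon and the ester-bearing alkyne carbon. N3-C4 forms between the terminal nitrogen and the ethyl-bearing alkyne carbon. The opposite pairing, with C1 on C4 and N3 on C2, leads to a different regioisomer and is not the step drawn. C1-N8 drops to a single bond, and C2-C4 stands as a double bond in the product. Between N8 and N3, a double bond is drawn on both sides of the arrow.

The product holds a new five-membered ring with two adjacent nitrogens, and it carries no formal charges. C1 is now a stereocentre, drawn as one enantiomer. The drawn structures state which atoms become bonded; they say nothing on the timing of the two new bonds.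

In this class two molecules meet at the saddle point; level, geometries and harmonic frequencies: B3LYP-D3(BJ)/def2-SVP, gas phase; both barriers count from the separated molecules. The energy that vibrations keep at absolute zero, the zero-point energy, differs between starting point and saddle point: that difference is added. 6.1 kcal/mol in electronic energy, 7.3 kcal/mol with zero-point energy: a correction of +1.2 kcal/mol. Four in five of 227 counted reactions of the class show a correction from +0.5 kcal/mol to +1.2 kcal/mol, median +0.8 kcal/mol. What to try on a further reaction of the class: add 0.8 kcal/mol, allow a margin of 0.4 kcal/mol; at least four cases in five stayed inside that. 6.1 kcal/mol plus 0.8 kcal/mol makes 6.9 kcal/mol; computed: 7.3 kcal/mol; the gap, 0.4 kcal/mol, lies inside the margin.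

How often such an estimate holds was counted on some computed cases of the class; for further cases it may hold less often.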